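Take the drawing and look at what sits on the reacting atoms: `CC(C)N=[C:9]=[N:7]C.[O:6]=[CH:2][OH:4]>>CC(C)/N=[C:9](/[NH:7]C)[O:6][CH:2]=[O:4]`. In the carbodiimide `C[N:7]=[C:9]=NC(C)C`, C9 is the central carbon between two cumulated double bonds, N7 carries a methyl group, and the other nitrogen at C9 carries an isopropyl group. In formic acid `[O:6]=[CH:2][OH:4]`, O6 is the carbonyl oxygen on C2, and O4 is the hydroxyl oxygen that holds H4.

As drawn, from left to right, this step is an addition of a carboxylic acid to a carbodiimide over a ring of six, giving the O-acylisourea.

What stands on the product side? You have one molecule, `C[NH:7]/[C:9](=N/C(C)C)[O:6][CH:2]=[O:4]`, in which a formyl group sits on O6 and O6 is joined to C9. Which bonds are new? C9-O6 forms between the central carbon and the oxygen that carries no hydrogen on the left side, and N7-H4 forms at the methyl-bearing nitrogen. What is gone? O4-H4 breaks, with H4 leaving the other oxygen of the acid. And what of the bonds that stay in place between the heavy atoms? O6-C2 drops to a single bond, C2-O4 rises to a double bond, and N7-C9 drops to a single bond. O4 is the carbonyl oxygen of the formyl group on the right side.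

Geometries, harmonic frequencies and energies are all computed at B3LYP-D3(BJ)/def2-SVP in the gas phase; for both reaction energies the reactant side's energy is taken off the product side's: a difference between the separate, relaxed molecules of the two sides; in this class two molecules become one; each species counts as an ideal gas at 1 atm, 298.15 K; what is called the entropy term is minus the temperature times the change of entropy: plus where entropy is lost, minus where it is gained. This step has an electronic reaction energy of -20.5 kcal/mol; in free energy it stands at -5.1 kcal/mol: a correction of +15.4 kcal/mol. The entropy term alone comes to +13.3 kcal/mol: the product is one molecule where two moved and turned freely, and that motion is now vibration; zero-point energy and thermal enthalpy make up the other +2.1 kcal/mol of the correction. Over 30,148 computed steps of every class in which two molecules become one (up to 28 non-hydrogen atoms), the median correction is +18.1 kcal/mol, four in five from +16.0 kcal/mol to +19.8 kcal/mol; a step of an unknown class can go by the rule by the count of molecules: add 18.1 kcal/mol to its electronic reaction energy, with a margin of 2.1 kcal/mol. The margin is too narrow for some kinds of joining, though, whose correction is only about 15 kcal/mol. Among 71 counted steps of this class the median correction is +15.3 kcal/mol; +14.6 kcal/mol to +16.4 kcal/mol holds four in five; this step lies inside that range. For a further step of the class: add 15.3 kcal/mol to its electronic reaction energy to obtain the one in free energy; margin 1.1 kcal/mol (how far that range reaches from its median: at least four in five of the counted steps stay within that margin); it is the correction's spread that the margin measures: how accurate the reaction energy is at this level is another matter. Worked on this step, the rule by the count of molecules gives -2.4 kcal/mol; the calculation has -5.1 kcal/mol; the two lie 2.7 kcal/mol apart, outside the count's margin of 2.1 kcal/mol. By the class's median, -20.5 kcal/mol plus 15.3 kcal/mol, the estimate for this step is -5.2 kcal/mol: a gap of 0.1 kcal/mol to the computed -5.1 kcal/mol, inside the class's margin of 1.1 kcal/mol; here the class's rule comes nearer.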